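This case opens at the reactant end of the path, with two molecules and no bond yet between them: the azide `N#CCN=[N+]=[N-]` and the alkene `CC(C)=COC(C)C`. The reaction as drawn is `N#CC[N:3]=[N+:4]=[N-:5].CC(C)O[CH:2]=[C:6](C)C>>CC(C)O[C@H:2]1[N:5]=[N:4][N:3](CC#N)[C:6]1(C)C`. The step drawn here, read from left to right, is a 1,3-dipolar cycloaddition of an azide to an alkene. For all that is said below on how bonds change, the bond orders are of Wiberg's kind, in the IAO basis.

The labels can be read off the structures. In the azide, N3 carries the cyanomethyl group and stands at one end of the chain of three nitrogens, with N4 in the middle and N5 at the other end. In the alkene, C2 bears one hydrogen and the isopropoxy group, C6 bears two methyl groups, and the double bond joins the two carbons. Two bonds form in this step, N3-C6 and N5-C2. C6-C2 drops to a single bond, and so does N3-N4. The drawn product is a five-membered ring, closed through C2, N5, N4, N3 and C6, that keeps the isopropoxy group on C2, both methyl groups on C6 and the cyanomethyl group on N3. The cyano group stays as drawn on both sides.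

What the drawing leaves open is the height of the barrier, the place of the transition state on the path, and the state of the two new bonds there. Any energy needs its convention, and here unless the sentence names something else, read every energy as electronic energy at B3LYP-D3(BJ)/def2-SVP in the gas phase and every barrier as measured from the complex of the two partners.

How high is the barrier between the two ends? The calculation arrives at a barrier of 20.3 kcal/mol at B3LYP-D3(BJ)/def2-SVP in the gas phase, in electronic energy, above the complex of the two partners. Beside it stands a barrier of 26.0 kcal/mol at ωB97M-V/def2-TZVP//B3LYP-D3(BJ)/def2-SVP in the gas phase, in electronic energy, above the complex of the two partners.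

Where does the transition state lie? 39% of the stretch of the path in which the bonds change lies before the transition state. The path runs in one stage. The pairs to look at are N3 with C6 and N5 with C2, the ends of the two new ring bonds: the point at 39% of the stretch of the path in which the bonds change has an electronic energy at B3LYP-D3(BJ)/def2-SVP in the gas phase of 20.3 kcal/mol above the complex of the two partners, with 2.21 Å for N3-C6 (bond order 0.27), 2.16 Å for N5-C2 (0.34).

How far have the bond changes come at the transition state? Judged by how far the bond changes have come at the transition state, 33% on average (under 40% early, over 60% late), the transition state is early; the per cent of the stretch says where it lies on the way, which is another measure.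

Then N3-C6 and N5-C2 are again the bonds to read: the point at 99% of the stretch of the path in which the bonds change has an electronic energy at B3LYP-D3(BJ)/def2-SVP in the gas phase of 14.3 kcal/mol below the complex of the two partners, with 1.62 Å for N3-C6 (bond order 0.86), 1.55 Å for N5-C2 (0.92).

The path goes on beyond the point at 99% of that stretch: the energy there is still 8.4 kcal/mol above the minimum at the product end of the path. For the whole step the calculation gives a reaction energy of -22.7 kcal/mol at B3LYP-D3(BJ)/def2-SVP in the gas phase, in electronic energy, between the minima at the two ends of the path.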